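`C[S:7]Cc1ccco1.C1CC1[CH2:2][Cl:1]`

Notes to self, structures first. The sulfur S7 carries a methyl group and a methylene that leads to a furan ring. The furan is a five-membered ring with one oxygen. The carbon C2 is a methylene with Cl1 on one side and a cyclopropyl ring on the other. The cyclopropyl ring has three carbons. The reaction as drawn is `C[S:7]Cc1ccco1.C1CC1[CH2:2][Cl:1]>>C[S@+:7](Cc1ccco1)[CH2:2]C1CC1.[Cl-:1]`. Reading the two sides against each other, S7-C2 forms and C2-Cl1 breaks, and the right side shows a cation at sulfur and a free chloride.

The step drawn here, read from left to right, is a bimolecular alkylation of a sulfide by an alkyl halide to a sulfonium salt.

From these structures one would expect S7 to be a moderate nucleophile, with lone pairs less basic than those of an amine and some density pulled away through the furan oxygen. The forecaster reasoned that a primary chloride should leave C2 open to attack. It thought that the bent bonds of the cyclopropyl ring should ease the electron-poor centre at C2 in the transition state, and that chloride should be a reasonable leaving group at best. The forecaster concluded that the leaving group should be what keeps the barrier up. For the energy of the whole step, the forecaster reasoned that making two ions from two neutral molecules should cost energy. It thought that the surrounding medium should stabilise both ions, the small chloride above all. It concluded that the reaction energy should stay on the positive side.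

Now the calculation, and first its conventions. The level is ωB97M-V/def2-TZVP//B3LYP-D3(BJ)/ma-def2-SVP (with p functions on hydrogen) in a conductor-like polarizable continuum model of acetonitrile and the energies are given in electronic energy, unless something else is named; a barrier is counted from the separated molecules; the geometries were optimised in that medium too.

Bare electronic energy comes first. For the saddle point the calculation finds a barrier of 20.0 kcal/mol in electronic energy above the separated molecules at ωB97M-V/def2-TZVP//B3LYP-D3(BJ)/ma-def2-SVP (with p functions on hydrogen) in a conductor-like polarizable continuum model of acetonitrile. The blind forecast of 24.0 kcal/mol for the barrier in electronic energy above the separated molecules at ωB97M-V/def2-TZVP//B3LYP-D3(BJ)/ma-def2-SVP (with p functions on hydrogen) in a conductor-like polarizable continuum model of acetonitrile lies 4.0 kcal/mol over the calculated value.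

Next, the other kinds of energy for the same saddle point, same starting point. Zero-point energy is the vibrational energy that a molecule keeps even in its lowest state, and the bare electronic energy leaves it out. With that term included the figure is a barrier of 19.7 kcal/mol in electronic energy with zero-point energy above the separated molecules at ωB97M-V/def2-TZVP//B3LYP-D3(BJ)/ma-def2-SVP (with p functions on hydrogen) in a conductor-like polarizable continuum model of acetonitrile. Enthalpy brings a barrier of 20.2 kcal/mol in enthalpy above the separated molecules at ωB97M-V/def2-TZVP//B3LYP-D3(BJ)/ma-def2-SVP (with p functions on hydrogen) in a conductor-like polarizable continuum model of acetonitrile. Next in line is free energy, with a barrier of 30.6 kcal/mol in free energy (harmonic, 1 atm) above the separated molecules at ωB97M-V/def2-TZVP//B3LYP-D3(BJ)/ma-def2-SVP (with p functions on hydrogen) in a conductor-like polarizable continuum model of acetonitrile. Treating the low modes separately gives a barrier of 32.2 kcal/mol in free energy (low modes after Grimme, 1 atm) above the separated molecules at ωB97M-V/def2-TZVP//B3LYP-D3(BJ)/ma-def2-SVP (with p functions on hydrogen) in a conductor-like polarizable continuum model of acetonitrile. The other standard state leaves a barrier of 30.3 kcal/mol in free energy (low modes after Grimme, 1 M) above the separated molecules at ωB97M-V/def2-TZVP//B3LYP-D3(BJ)/ma-def2-SVP (with p functions on hydrogen) in a conductor-like polarizable continuum model of acetonitrile. The harmonic count at that standard state stands at a barrier of 28.7 kcal/mol in free energy (harmonic, 1 M) above the separated molecules at ωB97M-V/def2-TZVP//B3LYP-D3(BJ)/ma-def2-SVP (with p functions on hydrogen) in a conductor-like polarizable continuum model of acetonitrile.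

All of these count from the separated molecules. The two molecules also form a complex, and that complex is a starting point of its own. Counted from there, the saddle point stands at a barrier of 24.7 kcal/mol in electronic energy above the complex of the two partners at ωB97M-V/def2-TZVP//B3LYP-D3(BJ)/ma-def2-SVP (with p functions on hydrogen) in a conductor-like polarizable continuum model of acetonitrile. The free-energy count from the same complex comes to a barrier of 24.0 kcal/mol in free energy (low modes after Grimme, 1 M) above the complex of the two partners at ωB97M-V/def2-TZVP//B3LYP-D3(BJ)/ma-def2-SVP (with p functions on hydrogen) in a conductor-like polarizable continuum model of acetonitrile.

Now the distance between the two starting points. Counted from the complex of the two partners the barrier in electronic energy at B3LYP-D3(BJ)/ma-def2-SVP (with p functions on hydrogen) in a conductor-like polarizable continuum model of acetonitrile is 5.4 kcal/mol higher than counted from the separated molecules. The depth of the complex is no sharp number here: in a double-zeta basis close partners borrow each other's basis functions, and that lowers both the complex and the transition state by a few kcal/mol against the separated molecules.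

Last comes where the step leads. The two sides show a reaction energy in electronic energy between the separate, relaxed molecules of the two sides at ωB97M-V/def2-TZVP//B3LYP-D3(BJ)/ma-def2-SVP (with p functions on hydrogen) in a conductor-like polarizable continuum model of acetonitrile that comes to -0.1 kcal/mol. The blind forecast of 8.0 kcal/mol for the reaction energy in electronic energy between the separate, relaxed molecules of the two sides at ωB97M-V/def2-TZVP//B3LYP-D3(BJ)/ma-def2-SVP (with p functions on hydrogen) in a conductor-like polarizable continuum model of acetonitrile lies 8.1 kcal/mol over the calculated value. The path itself has a reaction energy in electronic energy between the minima at the two ends of the path at ωB97M-V/def2-TZVP//B3LYP-D3(BJ)/ma-def2-SVP (with p functions on hydrogen) in a conductor-like polarizable continuum model of acetonitrile that comes to -1.7 kcal/mol. The geometry method gives a reaction energy in electronic energy between the minima at the two ends of the path at B3LYP-D3(BJ)/ma-def2-SVP (with p functions on hydrogen) in a conductor-like polarizable continuum model of acetonitrile that comes to -6.0 kcal/mol.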